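`C[C@@:6]12C[C@@H]([N+](=O)[O-])[C@@H:1]([CH:2]=[N:7]1)[N:4]=[N:5]2>>C[C:6]1=[N:7][CH:2]=[CH:1][C@H]([N+](=O)[O-])C1.[N:4]#[N:5]`

`C[C@@:6]12CC[C@@H:1]([CH:2]=[N:7]1)[N:4]=[N:5]2>>C[C:6]1=[N:7][CH:2]=[CH:1]CC1.[N:4]#[N:5]`

One class holds both reactions shown: taken from left to right as drawn, either one is a retro-Diels-Alder loss of dinitrogen from the bridged adduct of an azine and an alkene or allene.

In the nitro member and in the hydrogen member alike, the left-hand side is one bridged bicyclic molecule. Its bridgehead atoms are C6, which carries a methyl group, and C1. Three bridges of two atoms each join them: N5 and N4, linked by a double bond; N7 and C2, linked by a double bond; and two ring carbons without labels. The right-hand side of each reaction is two molecules: dinitrogen and a six-membered ring that contains N7 and keeps the methyl group on C6. The bonds C6-N5 and N4-C1 break, and no new connection between atoms appears. N4-N5 rises to a triple bond. C6-N7 rises to a double bond, C1-C2 rises to a double bond, and C2-N7 drops to a single bond. The one changed group sits on the unlabelled ring carbon bonded to C1. In the nitro member this carbon bears a nitro group; in the hydrogen member it bears a hydrogen atom in that place. On each side of both reactions, the group's carbon stands next to C1, and a methylene carbon lies between it and C6.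

The reaction energies compared come from the single level B3LYP-D3(BJ)/def2-SVP, for the gas phase; structures are not part of the comparison: reactants and products are those of B3LYP-D3(BJ)/def2-SVP, and so are the harmonic frequencies; both reaction energies are defined alike: the difference between the separate, relaxed molecules of the two sides, with the left-hand side subtracted; which member has the lower, that is the more negative, reaction energy is said only for differences above 1.0 kcal/mol; the conditions behind a free energy are an ideal gas at 1 atm for each molecule, and 298.15 K; both reactions split one molecule into two; the entropy gained with the new free motion enters only the free energy, with a minus sign.

The reaction energies in electronic energy are -34.9 kcal/mol (the nitro member) and -31.6 kcal/mol (the hydrogen member); the two differ by 3.3 kcal/mol, with the nitro member the lower.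

Taken in free energy, the reaction energy is -50.0 kcal/mol in the nitro member's case and -46.9 kcal/mol in the hydrogen member's; the difference comes to 3.1 kcal/mol, and the lower value belongs to the nitro member.

Subtracting the nitro member's reaction energy from the hydrogen member's gives the energy of a formal exchange: the hydrogen member's reaction forwards, the nitro member's backwards.

As the kind of energy changes, the nitro member's reaction energy shifts by -15.1 kcal/mol, the hydrogen member's by -15.3 kcal/mol; the difference between the two changes by 0.2 kcal/mol, from +3.3 kcal/mol to +3.1 kcal/mol.

From 385 reactions of this class 416 pairs were formed and counted: this change of the kind of energy shifts a reaction energy by 15.3 kcal/mol and the difference within a pair by 0.2 kcal/mol, median sizes; in eight pairs out of ten the difference changes by at most 0.4 kcal/mol; for the 191 pairs that can be ranked in electronic energy, the ranking in free energy is the same in 174, reversed in none and too close to call in 17; this pair is one of the pairs counted for the class.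

Given a further pair from this class, carry the difference in electronic energy over unchanged; eight times out of ten the difference in free energy lies within 0.4 kcal/mol of that; the ranking is kept in 174 of 191 ranked pairs; single reaction energies are shifted at least twice as much, 15.3 kcal/mol against 0.2 kcal/mol in the median; what is measured is the change of the kind of energy, not the error of the harmonic treatment.

The rule, applied to this pair, misses by 0.2 kcal/mol, within the 0.4 kcal/mol allowed; the ranking is the same both times: the nitro member lies lower in electronic energy and in free energy.

How often such an estimate holds was counted on some computed cases of the class; for further cases it may hold less often.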